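In `[H]/N=[C:9]([N:3]=O)\[N:4]=[CH:8]/C>>C[CH:8]([N:3]=O)[N:4]=[C:9]=N` the bond to be made is C8-N3 and the bond to be broken is C9-N3. Sorted by what happens to the bonds, this step stands with steps that start from one molecule, from a public data set, recomputed alike, in which likewise a carbon-nitrogen bond forms, a carbon-nitrogen bond breaks, a carbon-nitrogen single bond becomes a double bond and a carbon-nitrogen double bond becomes a single bond. The class takes in which changing bonds share an atom and leaves out all else in a structure; in size the members go up to 10 non-hydrogen atoms. The reactant is an open chain in which N4 links two carbons. C9 is bonded to three nitrogens: a terminal imine nitrogen that carries one hydrogen, through a double bond; N3, the nitrogen of a nitroso group, through a single bond; and N4, also through a single bond. The C8-N4 unit is a second imine: C8 is joined to N4 by a double bond and bears one hydrogen and a methyl group. The nitroso group is held through N3, and that atom changes its carbon partner from C9 to C8 across N4. At the saddle point C8, N3, C9 and N4 form a ring of four atoms. C8-N4 drops to a single bond, and C9-N4 rises to a double bond. New in the product is a carbodiimide unit, with C9 bearing two double bonds, one to N4 and one to the nitrogen that carries the hydrogen; C8 is a saturated carbon that bears N3, N4, one hydrogen and the methyl group. On geometries from B3LYP-D3(BJ)/def2-SVP throughout: electronic energies in the gas phase, with barriers from the minimum at the reactant end of the path. The barrier of this step: 23.0 kcal/mol at B3LYP-D3(BJ)/def2-SVP; 30.4 kcal/mol at ωB97M-V/def2-TZVP; the move, +7.4 kcal/mol. Its class, 116 steps computed alike, has a median of -1.3 kcal/mol for that change, with eight of ten from -3.4 kcal/mol to +0.4 kcal/mol: this step lies over the upper end of that span. Here the allowance outweighs the class's median move, -1.3 kcal/mol; for a next step of this class computed alike, add the class's median to its barrier at B3LYP-D3(BJ)/def2-SVP and allow 2.1 kcal/mol either way for the barrier at ωB97M-V/def2-TZVP: of the steps counted, eight of ten or more bear that out. With nothing added this step's barriers at B3LYP-D3(BJ)/def2-SVP and at ωB97M-V/def2-TZVP lie 7.4 kcal/mol apart; the sum with the median, 21.7 kcal/mol, is 8.7 kcal/mol off, outside the allowance; for this one step adding the median widens the miss. The 116 steps counted include this step.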